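The forecaster could see the two drawn structures, the list of bonds that change, and the method to be used; it could see no geometry of the saddle point and no energy. The reactant `[H]/N=[C:6](/[C:7](NO)=[CH2:9])[CH2:1]C` is an open chain in which the imine carbon C6 carries the ethyl group through C1 and is bonded to C7. C7 bears the hydroxylamino group and a double bond to the terminal methylene carbon C9. In the product `[H]/N=[C:6]1\[CH2:9][C:7]1(NO)[CH2:1]C` the carbons C6, C7 and C9 make up a three-membered ring, and the ethyl group stands on C7. Between the two pictures C1-C7 forms, C6-C9 forms and C1-C6 breaks, while C7-C9 drops to a single bond. The reacting atoms C1, C6, C7 and C9 form a ring of four at the transition state.

The forecaster reasoned that a saturated alkyl group should be a poor migrating group. It expected that C1-C6 would have to stretch beyond its normal length before C1 could find bonding to C7. The forecaster judged the small-ring product to be costly to build, and it thought that the conjugation between imine and alkene would be given up. The forecaster thought that the hydroxylamino group and the imine nitrogen could offer some help, but it expected that neither would offset this cost. The forecaster concluded that the product should lie high above the reactant, and that the barrier would be high for both reasons. The forecaster inferred that the transition state should resemble the product, with C1-C6 largely broken and C6-C9 substantially formed.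

The geometry comes next. The saddle point of the calculation shows lengths of 2.00 Å for C1-C7 and 2.46 Å for C6-C9 and 2.17 Å for C1-C6 at the transition state. On the two forming bonds: C6-C9 at the transition state, 2.46 Å, is longer than C1-C7, 2.00 Å. For what follows, by bond order is meant the Wiberg bond order in the IAO basis, by charge the IAO charge, at B3LYP-D3(BJ)/def2-SVP on the data set's geometries. On the ring-closing bond and the shifting ethyl group: C6-C9 has made 23% of its change in bond order at the transition state, and C1-C7 has made 44% of its change in bond order. For the breaking bond the calculation gives that C1-C6 has made 68% of its change in bond order. The former double bond shows a bond order of 1.31 for C7-C9. Over the whole set, on average the three forming and breaking bonds stand at 45% of their change in bond order. The charges of the calculation include -0.57 e on C9 and 0.23 e on C6.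

The question of height needs a convention: the level is B3LYP-D3/TZVP in the gas phase and the energies are given in electronic energy, unless something else is named; a barrier is counted from the reactant as the data set optimised it on its own. Bond orders and charges are ours, at B3LYP-D3(BJ)/def2-SVP on the geometries of the RGD1 data set; the energies are that set's own, at B3LYP-D3/TZVP; the set assigned the saddle point to this reaction with a trained classifier, and it reports no path followed from it at a DFT level. The calculation gives a 99.2 kcal/mol barrier in electronic energy at B3LYP-D3/TZVP in the gas phase (above the reactant as the data set optimised it on its own). Between the two sides it gives a 28.0 kcal/mol reaction energy in electronic energy at B3LYP-D3/TZVP in the gas phase (between the molecules of the two sides, each as the data set optimised it on its own). For the back reaction it gives a reverse barrier of 71.2 kcal/mol in electronic energy at B3LYP-D3/TZVP in the gas phase (above the product as the data set optimised it on its own).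

The verdicts can now be taken item by item. On the barrier: the blind forecast of 58.0 kcal/mol for the barrier in electronic energy at B3LYP-D3/TZVP in the gas phase (above the reactant as the data set optimised it on its own) was 41.2 kcal/mol too low. On the breaking bond: the blind forecast of 2.05 Å for C1-C6 at the transition state was 0.12 Å too short, which counts as a hit. On the ring-closing bond: the forecast of 1.95 Å for C6-C9 was 0.51 Å too short. On the position of the saddle point: the blind forecast that the transition state would be late does not hold: the transition state is central.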